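`N#C[C:3]1(C#N)[CH2:2][N:5]1c1ccc(-c2ccncc2)cc1`

Note to self, structures before numbers. The reactant holds a three-membered ring with one nitrogen in it. C3 carries two cyano groups. C2 is a methylene with only hydrogens besides its ring bonds. N5 carries a phenyl ring, and that phenyl ring bears a pyridine ring at the position opposite N5.

The whole step, as drawn: `N#C[C:3]1(C#N)[CH2:2][N:5]1c1ccc(-c2ccncc2)cc1>>N#C[C-:3](C#N)[N+:5](c1ccc(-c2ccncc2)cc1)=[CH2:2]`

The step drawn here, read from left to right, is a ring opening of an aziridine to an azomethine ylide.

Reading the two sides against each other: C3-C2 breaks, and N5-C2 rises to a double bond. On the right, N5 has a formal plus charge and C3 a formal minus charge, and both cyano groups stay on C3.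

What is open? How high is the saddle point between the two ends? Which number gets called the barrier, given several kinds of energy for one saddle point? And where does the step end relative to its start?

Bare electronic energy is the place to begin. Convention for these notes: what follows is electronic energy at ωB97M-V/def2-TZVP on geometries from B3LYP-D3(BJ)/def2-SVP in the gas phase wherever nothing else is named, with each barrier counted from the reactant at its lowest located minimum. The calculation gives this step a barrier in electronic energy above the reactant at its lowest located minimum at ωB97M-V/def2-TZVP//B3LYP-D3(BJ)/def2-SVP in the gas phase that comes to 32.7 kcal/mol.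

Same saddle point from here, one kind of energy at a time. Zero-point energy comes in now, and the step has a barrier in electronic energy with zero-point energy above the reactant at its lowest located minimum at ωB97M-V/def2-TZVP//B3LYP-D3(BJ)/def2-SVP in the gas phase that comes to 31.3 kcal/mol. For enthalpy, the entry is a barrier in enthalpy above the reactant at its lowest located minimum at ωB97M-V/def2-TZVP//B3LYP-D3(BJ)/def2-SVP in the gas phase that comes to 31.3 kcal/mol. Free energy comes next, and the step shows a barrier in free energy (harmonic, 1 atm) above the reactant at its lowest located minimum at ωB97M-V/def2-TZVP//B3LYP-D3(BJ)/def2-SVP in the gas phase that comes to 31.1 kcal/mol.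

The treatment after Grimme places each vibration's entropy between that of a harmonic oscillator and that of a free rotor, the softer the vibration the closer to the rotor, while zero-point energy and enthalpy stay harmonic. With this treatment the step has a barrier in free energy (low modes after Grimme, 1 atm) above the reactant at its lowest located minimum at ωB97M-V/def2-TZVP//B3LYP-D3(BJ)/def2-SVP in the gas phase that comes to 31.1 kcal/mol.

Last item on the barrier: the standard state. Changing it in the harmonic treatment, the step shows a barrier in free energy (harmonic, 1 M) above the reactant at its lowest located minimum at ωB97M-V/def2-TZVP//B3LYP-D3(BJ)/def2-SVP in the gas phase that comes to 31.1 kcal/mol. Changing it in the Grimme treatment, the entry is a barrier in free energy (low modes after Grimme, 1 M) above the reactant at its lowest located minimum at ωB97M-V/def2-TZVP//B3LYP-D3(BJ)/def2-SVP in the gas phase that comes to 31.1 kcal/mol.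

That leaves the end of the path.

The step has a reaction energy of 7.1 kcal/mol in electronic energy between the minima at the two ends of the path at ωB97M-V/def2-TZVP//B3LYP-D3(BJ)/def2-SVP in the gas phase.

It also has a reaction energy of -0.9 kcal/mol in electronic energy between the minima at the two ends of the path at B3LYP-D3(BJ)/def2-SVP in the gas phase.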